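`CC(C)[C@:6](C1OCCO1)([C:1](=[O:7])[O-:8])[N+:3]([O-])=[O:5]`

Notes to self on this step. Start with the centre, C6: it carries an isopropyl group, a dioxolane ring attached through the ring carbon between its two oxygens, the carboxylate carbon C1 and the nitro nitrogen N3. That makes four different groups, and C6 is drawn as a stereocentre. The dioxolane ring holds five atoms, two of them oxygen. C1 bears O7 and O8, with the formal minus charge drawn on O8. N3 bears O5 and a second oxygen, with a formal plus charge on the nitrogen and a formal minus charge on that second oxygen.

The step as drawn: `CC(C)[C@:6](C1OCCO1)([C:1](=[O:7])[O-:8])[N+:3]([O-])=[O:5]>>CC(C)/[C:6](C1OCCO1)=[N+:3](\[O-])[O-:5].[C:1](=[O:7])=[O:8]`

The step drawn here, read from left to right, is a loss of carbon dioxide from a nitroacetate anion.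

Reading the two sides against each other, one bond breaks, C1-C6, and none forms. C6-N3 is single on the left and double on the right, so it rises to a double bond. N3-O5 drops to a single bond, and O5 carries a formal minus charge on the right. O8-C1 rises to a double bond, while C1-O7 is drawn double on both sides. The net charge is a single minus on each side of the arrow. The carbon dioxide on the right is neutral. On the right, C6 has three neighbours and the stereocentre is gone.

Conventions for these notes: energies are given in electronic energy at B3LYP-D3(BJ)/ma-def2-SVP (with p functions on hydrogen) in a conductor-like polarizable continuum model of water and a barrier is counted from the minimum at the reactant end of the path, unless something else is named; the geometries were optimised in that medium too. Also, by bond order is meant the Wiberg bond order in the IAO basis, by charge the IAO charge.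

Open for me: how far the drawn bond change has come along the way, where the transition state lies, and how high the barrier stands.

The bond to look at is C1-C6. In the calculation, once 23% of the stretch of the path in which the bonds change lies behind, the electronic energy at B3LYP-D3(BJ)/ma-def2-SVP (with p functions on hydrogen) in a conductor-like polarizable continuum model of water has come to 4.4 kcal/mol above the minimum at the reactant end of the path; C1-C6 measures 1.76 Å (bond order 0.71).

By what point on the stretch has C1-C6 made half of its change? C1-C6 has made half of its change by 50% of the stretch of the path in which the bonds change.

Where does the transition state lie? The transition state is reached at 65% of that stretch.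

How high is the barrier? The step carries a 10.7 kcal/mol barrier above the minimum at the reactant end of the path, in electronic energy at B3LYP-D3(BJ)/ma-def2-SVP (with p functions on hydrogen) in a conductor-like polarizable continuum model of water, and beside it stands a 15.4 kcal/mol barrier above the minimum at the reactant end of the path, in electronic energy at ωB97M-V/def2-TZVP//B3LYP-D3(BJ)/ma-def2-SVP (with p functions on hydrogen) in a conductor-like polarizable continuum model of water.

Judged by the bond change, is the transition state early or late? Judged by how far the bond change has come at the transition state, 70% (under 40% early, over 60% late), the transition state is late; the per cent of the stretch says where it lies on the way, which is another measure.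

For the record of the overall shape, the path has a single stage.

Once more the atoms to look at are C1 and C6. On the computed path, once 99% of the stretch of the path in which the bonds change lies behind, the electronic energy at B3LYP-D3(BJ)/ma-def2-SVP (with p functions on hydrogen) in a conductor-like polarizable continuum model of water has come to 7.8 kcal/mol above the minimum at the reactant end of the path; C1-C6 measures 2.62 Å (bond order 0.05).

The path goes on beyond the point at 99% of that stretch: the energy there is still 3.8 kcal/mol above the minimum at the product end of the path.

The step comes with a 4.0 kcal/mol reaction energy between the minima at the two ends of the path, in electronic energy at B3LYP-D3(BJ)/ma-def2-SVP (with p functions on hydrogen) in a conductor-like polarizable continuum model of water.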